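The bonds to make in `N#CC[N:4]=[N+:1]=[N-:5].CC(=O)N(C)[CH:3]=[CH2:9]>>CC(=O)N(C)[C@@H:3]1[N:4](CC#N)[N:1]=[N:5][CH2:9]1` are N4-C3 and N5-C9, and no bond has to break outright. Start with the azide. N4 carries a cyanomethyl group and is drawn with a double bond to N1, which bears the plus charge. N1 is drawn with a double bond to N5, which bears the minus charge. Now the alkene partner, whose double bond is C3-C9. C3 carries one hydrogen and the amide nitrogen, and that nitrogen also holds a methyl group and an acetyl group. C9 is a plain methylene end.

The azide offers its two outer nitrogens, N4 and N5, and the alkene offers its two carbons. The labels say how they pair up: N4, the nitrogen with the cyanomethyl group, joins C3, the carbon with the amide nitrogen, and the terminal N5 joins the methylene end C9. N1 stays in the middle of the azide chain and gets no bond to carbon.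

In the same step C3-C9 drops to a single bond and N4-N1 drops to a single bond. N1-N5 is drawn double on both sides of the arrow. N4 ends up with three single bonds, to its cyanomethyl group, to C3 and to N1. The formal charges on N1 and N5 are gone, and the product bears none on any atom. Its ring has five atoms, running from C3 through N4, N1, N5 and C9 back to C3. C3 is now a stereocentre, holding hydrogen, the amide nitrogen, N4 and C9. The cyano group and the acetyl group stand outside all of this: none of their bonds changes.

At the saddle point the reacting atoms form a ring of five atoms. How high is the climb to it?

Energies are electronic, at B3LYP-D3(BJ)/def2-SVP; the barrier is counted from the complex of the two partners; each number in a solvent rests on single points at the gas-phase geometries and is set against the gas phase; 0.5 kcal/mol or less counts as about the same. The calculation gives this step a barrier of 16.8 kcal/mol in the gas phase. For acetonitrile, the conductor-like model lowers the barrier by 0.3 kcal/mol; SMD lowers it by 1.3 kcal/mol: the first counts as about the same as in the gas phase. For toluene, the conductor-like model lowers the barrier by 0.1 kcal/mol; SMD lowers it by 1.2 kcal/mol: the first counts as about the same as in the gas phase. Acetonitrile and toluene leave the barrier about where the other does, 0.2 kcal/mol apart, both in the conductor-like model. By charge is meant the IAO charge. The labelled atoms are the azide nitrogens N4, N1 and N5 and the alkene carbons C3 and C9: N4-C3 and N5-C9 form there, N4-N1 and C3-C9 drop to single bonds, and N1-N5, drawn double on both sides, is also among the bonds that change. At the transition state the labelled atoms bear 0.27 e less charge, signs aside, than at the reactant end of the path. Take 100 steps computed alike whose labelled atoms bear over 0.10 e less charge, signs aside, at the transition state: acetonitrile in the conductor-like model lowers the barrier in 31 of them, leaves it about the same in 36 and raises it in 33; this step is among the 36 with about the same barrier; in SMD acetonitrile lowers this step's barrier.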